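`N[C:1](=O)[OH:2].CO[CH:5]=[CH2:3]`

The bonds to be made and broken join the labelled atoms C1, O2, C3 and C5 of `N[C:1](=O)[OH:2].CO[CH:5]=[CH2:3]>>CO[CH:5]([OH:2])[CH2:3][C:1](N)=O`. The bonds that change in this step: a carbon-carbon bond forms, a carbon-oxygen bond forms, a carbon-oxygen bond breaks and a carbon-carbon double bond becomes a single bond; the members of its class, steps that start from two molecules, drawn from a public data set and recomputed here, share this pattern. Of a structure only the changing bonds, and which of them have an atom in common, decide on membership; 10 non-hydrogen atoms is the largest member's size. One molecule is carbamic acid, `N[C:1](=O)[OH:2]`. Its C1 is a carbonyl carbon that carries an amino group and the hydroxyl oxygen O2. The other molecule is methyl vinyl ether, `[CH2:3]=[CH:5]OC`, whose double bond joins C5, which bears the methoxy group and one hydrogen, to C3, a terminal methylene carbon with two hydrogens. The new bond C3-C1 forms between the methylene end of the ether and the carbonyl carbon of the acid. O2 keeps its hydrogen and changes carbon: C1-O2 breaks and C5-O2 forms. C5-C3 drops to a single bond. At the saddle point the reacting atoms C1, O2, C5 and C3 form a ring of four atoms. In the product, `CO[CH:5]([OH:2])[CH2:3][C:1](N)=O`, C5 bears a methoxy group, a hydroxyl group and one hydrogen, and C3 links C5 to C1, now the carbonyl carbon of a primary amide. Geometries from B3LYP-D3(BJ)/def2-SVP; on them electronic energies in the gas phase, barriers from the separated molecules. From M06-2X/def2-TZVP to ωB97M-V/def2-TZVP this step's barrier goes from 58.9 kcal/mol to 56.0 kcal/mol: by -2.9 kcal/mol. Among the 179 steps of its class computed alike the median move is -2.8 kcal/mol; between -4.1 kcal/mol and -1.7 kcal/mol lie eight of ten: this step lies inside that span. For a next step computed alike expect the barrier at ωB97M-V/def2-TZVP within 1.3 kcal/mol of its barrier at M06-2X/def2-TZVP plus the class's median: of the steps counted, eight of ten or more bear that out. With nothing added this step's barriers at M06-2X/def2-TZVP and at ωB97M-V/def2-TZVP lie 2.9 kcal/mol apart; with the median added the sum reads 56.1 kcal/mol and misses by 0.1 kcal/mol: within the allowance. This step belongs to the 179 steps counted.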